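`COC(=O)[C:3]#[N+:8][S-:7].Fc1cc(F)cc([C:9]#[N:2])c1`

An ester group sits directly on C3, which is triple-bonded to N8, and S7 is the terminal atom on N8, drawn with a formal negative charge beside the formal positive charge of N8. C9, the carbon of the cyano group, carries a phenyl ring with two fluorine atoms, and N2 is the terminal nitrogen of that group. Neither C3 nor C9 bears a hydrogen atom. The reaction as drawn is `COC(=O)[C:3]#[N+:8][S-:7].Fc1cc(F)cc([C:9]#[N:2])c1>>COC(=O)[c:3]1[n:8][s:7][c:9](-c2cc(F)cc(F)c2)[n:2]1`. As drawn, from left to right, this step is a 1,3-dipolar cycloaddition of a nitrile sulfide to a cyano group. Partner A is `COC(=O)[C:3]#[N+:8][S-:7]`, which bears C3, S7 and N8, and partner B is `[N:2]#[C:9]c1cc(F)cc(F)c1`, which bears N2 and C9. Two bonds form, C3-N2 and S7-C9. In the drawn product, N8 links C3 to S7, and N2 links C3 to C9. The product contains a five-membered ring. Several questions are open. How long are the two new contacts at the transition state, and how far has each come? What becomes of the bonds drawn triple, C3-N8 and N2-C9? How does charge shift on the reacting atoms? How high is the barrier, and where does the step end?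

The optimised transition state has 2.03 Å for C3-N2 and 2.78 Å for S7-C9 at the transition state, with a single imaginary frequency of 302i cm-1. Of the stretching of the two forming bonds in the imaginary mode, C3-N2 makes up 68%. How far has each bond come? Charges are IAO charges and bond orders are Wiberg bond orders in the IAO basis, at B3LYP-D3(BJ)/def2-SVP. C3-N2 stands at 25% of its change in bond order at the transition state, and S7-C9 stands at 16% of its change in bond order. The two forming bonds have made 21% of their change in bond order on average. For the bonds drawn triple in the reactants, the calculation has a C3-N8 bond order of 2.15 and an N2-C9 bond order of 2.60. The structure has a synchronicity of 0.80 at the transition state, and this is an early transition state. The path has a single stage.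

What happens to the charges at the two ends of partner A? The calculation places a charge of 0.08 e on C3 at the reactant end of the path and a charge of 0.13 e on C3 at the transition state. At the other end stand a charge of -0.05 e on S7 at the reactant end of the path and a charge of 0.00 e on S7 at the transition state. Partner B has a charge of -0.24 e on N2 at the reactant end of the path and a charge of -0.22 e on N2 at the transition state.

How high is the climb to this structure? Unless something else is named, an energy here is an electronic energy at ωB97M-V/def2-TZVP on geometries from B3LYP-D3(BJ)/def2-SVP in the gas phase and a barrier is counted from the complex of the two partners. The computed step has a 15.0 kcal/mol barrier at ωB97M-V/def2-TZVP//B3LYP-D3(BJ)/def2-SVP in the gas phase, in electronic energy, above the complex of the two partners. What does it cost to bend each partner into shape? The electronic distortion energy of partner B at B3LYP-D3(BJ)/def2-SVP in the gas phase, 4.0 kcal/mol, is smaller than that of partner A, 13.6 kcal/mol. The 13.6 kcal/mol of electronic energy to distort partner A, the 4.0 kcal/mol of electronic energy to distort partner B and the electronic interaction energy of -13.0 kcal/mol between them add up to the barrier of 4.6 kcal/mol in electronic energy above the separated molecules at B3LYP-D3(BJ)/def2-SVP in the gas phase. Where does the step end? The path closes with a -55.2 kcal/mol reaction energy at ωB97M-V/def2-TZVP//B3LYP-D3(BJ)/def2-SVP in the gas phase, in electronic energy, between the minima at the two ends of the path.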